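Notes for later, calibration on one step. What the forecaster had in front of it: the structures, the bonds that change, the level, the medium and the question. What it could not see: any number of the calculation. So start where it started, with the step as drawn: `C[N-:1][N+:7]#[C:6]C(F)(F)F.C[C:8](C1OCCO1)=[CH2:2]>>C[N:1]1[N:7]=[C:6](C(F)(F)F)[C@@:8](C)(C2OCCO2)[CH2:2]1`.

As drawn, from left to right, this step is a 1,3-dipolar cycloaddition of a nitrile imine to an alkene.

Partner A is `C[N-:1][N+:7]#[C:6]C(F)(F)F`, which bears N1, C6 and N7, and partner B is `[CH2:2]=[C:8](C)C1OCCO1`, which bears C2 and C8.

Reading the drawing: N1 carries a methyl group and bears the formal negative charge, and N7 bears the positive one and stands between N1 and C6. C6 carries the trifluoromethyl group. C8 carries a methyl group and the dioxolane ring, and C2 is the methylene end of the double bond. Two bonds form, C6-C8 and N1-C2, and a five-membered ring closes through N1, N7, C6, C8 and C2.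

Now the forecaster's line of thought. The forecaster reasoned that the trifluoromethyl group would pull electron density out of partner A and make C6 its more electrophilic end. It expected the two groups on C8 to push density toward C2. It reasoned that the natural pairing would be C6 with C2, and that the drawn pairing of C6 with C8 would cost energy. The forecaster also expected a cost from bringing the carbon with the trifluoromethyl group onto a carbon that already carries two groups. Both costs should raise the barrier. The forecaster then guessed a number for that barrier from the complex, with the price of tying two partners into one ring counted in.

For the lengths, the forecaster expected N1-C2 to meet less resistance and to be the shorter contact at the transition state. C6-C8 should be the longer contact. Both contacts should still be long next to finished single bonds, and the pi systems should be only partly disrupted. The forecaster concluded that the transition state would be early.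

Now the calculation. What follows is free energy (harmonic, 1 atm) at ωB97M-V/def2-TZVP on geometries from B3LYP-D3(BJ)/def2-SVP in the gas phase, with each barrier counted from the complex of the two partners, wherever nothing else is named. The path runs in one stage. Along this path the calculation gives a barrier that comes to 14.8 kcal/mol above the complex of the two partners, in free energy (harmonic, 1 atm) at ωB97M-V/def2-TZVP//B3LYP-D3(BJ)/def2-SVP in the gas phase. The blind forecast of 23.0 kcal/mol for the barrier in free energy (harmonic, 1 atm) above the complex of the two partners at ωB97M-V/def2-TZVP//B3LYP-D3(BJ)/def2-SVP in the gas phase came out 8.2 kcal/mol too high. The whole step carries a -60.6 kcal/mol reaction energy between the minima at the two ends of the path, in free energy (harmonic, 1 atm) at ωB97M-V/def2-TZVP//B3LYP-D3(BJ)/def2-SVP in the gas phase.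

Next, what each partner pays to reach the saddle point. The electronic distortion energy of partner A at B3LYP-D3(BJ)/def2-SVP in the gas phase, 10.9 kcal/mol, is larger than that of partner B, 5.2 kcal/mol. The same saddle point carries an electronic interaction energy of -15.0 kcal/mol between the two distorted partners at the transition state at B3LYP-D3(BJ)/def2-SVP in the gas phase. Then the frontier orbitals of the two partners. The gap from the HOMO of partner B to the LUMO of partner A at B3LYP-D3(BJ)/def2-SVP, 5.6 eV, is smaller than the gap from the HOMO of partner A to the LUMO of partner B at B3LYP-D3(BJ)/def2-SVP, 7.3 eV.

On to the geometry, one new bond at a time, starting with the carbon-carbon contact. The finished ring has C6-C8 at 1.53 Å at the product end of the path, and the saddle point has C6-C8 at 2.36 Å at the transition state. The forecast of 2.45 Å for C6-C8 came out 0.09 Å too long, which counts as a hit.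

The carbon-nitrogen contact goes the same way through the two structures: the ring has N1-C2 at 1.47 Å at the product end of the path, and the saddle point has N1-C2 at 2.40 Å at the transition state. The forecast of 2.15 Å for N1-C2 came out 0.25 Å too short.

Last come the bond orders, which speak to the look of the saddle point. The bond orders are of Wiberg's kind, in the IAO basis and the charges are IAO charges, at B3LYP-D3(BJ)/def2-SVP. The bonds present from the outset stand at a bond order of 2.02 for C6-N7 at the transition state, a bond order of 1.66 for C8-C2 and a bond order of 1.52 for N1-N7. For the new bonds, the bond order of C6-C8 at the transition state, 0.22, and that of N1-C2, 0.22, are about the same. How far have they come? C6-C8 has made 23% of its change in bond order at the transition state, and N1-C2 has made 22% of its change in bond order. The two forming bonds have made 22% of their change in bond order on average. C6-C8 and N1-C2 are about equally far along at the transition state. The blind forecast that the transition state would be early holds: the saddle point is early.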